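The reactant of `COC[C@H:4](C)[CH2:3][N+:5](C)(C)[CH2-:7]>>C[N:5](C)[CH3:7].COC[C:4](C)=[CH2:3]` carries a positively charged nitrogen, N5, and, bonded straight to it, a negatively charged methylene carbon, C7. As drawn, from left to right, this step is an alpha',beta elimination of a free ammonium ylide over five centres, the ylide carbon taking the beta hydrogen, giving an alkene and a tertiary amine.

What else sits at the reacting atoms? Besides C7, N5 bears two methyl groups and the methylene carbon C3. C3 is bonded to C4, which holds H4, a methyl group and a methoxymethyl group, and which is drawn as a stereocentre. The ylide carbon is C7, and the beta hydrogen is H4. The whole of `[CH2-][N+](C)(C)C[C@@H](C)COC` is one neutral molecule, its two formal charges standing on neighbouring atoms.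

What stands on the other side? Two neutral molecules, each without a formal charge. `C[N:5](C)[CH3:7]` is trimethylamine: N5 is now a neutral tertiary nitrogen, and C7 has become one of its three methyl groups. `[CH2:3]=[C:4](C)COC` is the alkene, with C3 as its methylene end, and C4 is a stereocentre no longer.

Which bonds differ between the two sides? H4-C7 forms as the one new single bond. H4-C4 breaks. C3-N5 breaks too, and its loss is what separates the two product molecules, with N5 staying with C7 and C3 staying with C4. C4-C3 rises to a double bond.

In this class one molecule becomes two; the geometries, the harmonic frequencies and the energies all come from one level, B3LYP-D3(BJ)/def2-SVP in the gas phase; both reaction energies are taken between the separate, relaxed molecules of the two sides, the reactant side's energy being taken off the product side's; free energies are for ideal gases at 298.15 K, each species at 1 atm; the entropy term of a correction is minus that temperature times the change of entropy, so a loss of entropy gives it a plus sign. For this step the calculation gives a reaction energy of -41.5 kcal/mol in electronic energy and of -57.0 kcal/mol in free energy: its correction is -15.5 kcal/mol. -13.0 kcal/mol is the entropy term by itself: splitting one molecule into two trades vibration for translation and rotation; zero-point energy and thermal enthalpy account for the other -2.5 kcal/mol of the correction. Over 8,900 computed steps of every class in which one molecule becomes two (up to 27 non-hydrogen atoms), the corrections have their median at -15.2 kcal/mol; -17.1 kcal/mol to -13.4 kcal/mol holds four in five; without a class to go by, the rule by the count of molecules gives the estimate: the electronic reaction energy less 15.2 kcal/mol, with a margin of 1.9 kcal/mol. That margin comes from the steps counted, most of which lose a small molecule, and does not hold for every class: many steps that split a molecule take off about 18 kcal/mol. In this class by itself 35 steps are counted: a median correction of -14.8 kcal/mol, with four in five from -15.4 kcal/mol to -14.6 kcal/mol; the step told here stands under that range. The class's own rule puts the reaction energy in free energy of a further step of the class at its electronic reaction energy less 14.8 kcal/mol, margin 0.6 kcal/mol, that range's farthest reach from its median, which covers at least four in five of the counted steps; the two margins come from how far the corrections scatter; the error of the level itself is in neither. On this step, by the count of molecules alone, -41.5 kcal/mol less 15.2 kcal/mol gives -56.7 kcal/mol, which lies 0.3 kcal/mol from the computed -57.0 kcal/mol: inside the count's margin of 1.9 kcal/mol. By the class's median, -41.5 kcal/mol less 14.8 kcal/mol, the estimate for this step is -56.3 kcal/mol: a gap of 0.7 kcal/mol to the computed -57.0 kcal/mol, outside the class's margin of 0.6 kcal/mol; on this step the rule by the count of molecules is the closer of the two.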